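In the diene `C/[CH:4]=[CH:1]/[CH:7]=[CH:5]/OC(C)=O`, C5 carries the ester oxygen and C4 carries a methyl group, with C7 and C1 between them. In `[CH2:2]=[CH:6]C=O`, C6 carries the aldehyde group and C2 is a methylene end. C4-C2 forms, and C5-C6 forms. C1-C7 rises to a double bond, C4-C1 drops to a single bond, C7-C5 drops to a single bond, and C2-C6 drops to a single bond. At the transition state the reacting atoms C4, C2, C6, C5, C7 and C1 make a ring, on a path that is exo, with the aldehyde carbonyl group s-cis to the C2-C6 double bond.

The forecaster reasoned that both new bonds would form in one concerted step from two conjugated partners. It reasoned that the ester oxygen on C5 would act as a donor and the aldehyde on C6 as an acceptor. That matched pairing should lower the barrier, and the methyl group on C4 should add only a slight cost. The forecaster expected the reaction to run strongly downhill because two pi bonds would be traded for two single bonds. The adjacent ester and aldehyde groups should trim the energy released slightly.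

Unless something else is named, an energy here is an electronic energy at ωB97M-V/def2-TZVP on geometries from B3LYP-D3(BJ)/def2-SVP in the gas phase, and a barrier is counted from the separated molecules. For the climb to the saddle point, the calculation gives a barrier of 19.1 kcal/mol in electronic energy above the separated molecules at ωB97M-V/def2-TZVP//B3LYP-D3(BJ)/def2-SVP in the gas phase. The blind forecast of 18.5 kcal/mol for the barrier in electronic energy above the separated molecules at ωB97M-V/def2-TZVP//B3LYP-D3(BJ)/def2-SVP in the gas phase came out 0.6 kcal/mol too low, which counts as a hit. Between the two sides of the reaction lies a reaction energy in electronic energy between the separate, relaxed molecules of the two sides at ωB97M-V/def2-TZVP//B3LYP-D3(BJ)/def2-SVP in the gas phase that comes to -44.3 kcal/mol. The blind forecast of -38.0 kcal/mol for the reaction energy in electronic energy between the separate, relaxed molecules of the two sides at ωB97M-V/def2-TZVP//B3LYP-D3(BJ)/def2-SVP in the gas phase came out 6.3 kcal/mol too high.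

The same saddle point can be quoted in other kinds of energy. Zero-point energy is the vibrational energy that a molecule keeps even in its lowest vibrational state. With that term included, the step has a barrier of 21.2 kcal/mol in electronic energy with zero-point energy above the separated molecules at ωB97M-V/def2-TZVP//B3LYP-D3(BJ)/def2-SVP in the gas phase. Enthalpy comes next, with a barrier of 20.2 kcal/mol in enthalpy above the separated molecules at ωB97M-V/def2-TZVP//B3LYP-D3(BJ)/def2-SVP in the gas phase. The move to free energy brings a barrier of 34.5 kcal/mol in free energy (harmonic, 1 atm) above the separated molecules at ωB97M-V/def2-TZVP//B3LYP-D3(BJ)/def2-SVP in the gas phase. A separate treatment of the low modes yields a barrier of 34.9 kcal/mol in free energy (low modes after Grimme, 1 atm) above the separated molecules at ωB97M-V/def2-TZVP//B3LYP-D3(BJ)/def2-SVP in the gas phase. A change of standard state gives a barrier of 32.6 kcal/mol in free energy (harmonic, 1 M) above the separated molecules at ωB97M-V/def2-TZVP//B3LYP-D3(BJ)/def2-SVP in the gas phase. With both changes in place, the step has a barrier of 33.0 kcal/mol in free energy (low modes after Grimme, 1 M) above the separated molecules at ωB97M-V/def2-TZVP//B3LYP-D3(BJ)/def2-SVP in the gas phase.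

The geometries can also be kept while the method changes: the barrier in electronic energy above the separated molecules in the gas phase, always with the saddle point and the minima on both sides as optimised at B3LYP-D3(BJ)/def2-SVP, comes to 11.7 kcal/mol at B3LYP-D3(BJ)/def2-SVP, 16.2 kcal/mol at M06-2X/6-311+G(d,p), 14.3 kcal/mol at M06-2X/6-31G(d), 18.2 kcal/mol at ωB97X-D/6-311+G(d,p) and 19.1 kcal/mol at ωB97M-V/def2-TZVP. Taken one at a time against the geometry's own level, in electronic energy in the gas phase, the change from B3LYP-D3(BJ)/def2-SVP to M06-2X/6-31G(d)//B3LYP-D3(BJ)/def2-SVP raises the barrier, counted from the separated molecules, by 2.6 kcal/mol. Likewise, in electronic energy in the gas phase, the change from B3LYP-D3(BJ)/def2-SVP to M06-2X/6-311+G(d,p)//B3LYP-D3(BJ)/def2-SVP raises the barrier, counted from the separated molecules, by 4.5 kcal/mol. The third comparison runs the same way: in electronic energy in the gas phase, the change from B3LYP-D3(BJ)/def2-SVP to ωB97X-D/6-311+G(d,p)//B3LYP-D3(BJ)/def2-SVP raises the barrier, counted from the separated molecules, by 6.6 kcal/mol.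

A surrounding continuum is the final variation. For the first medium, going from the gas phase to a conductor-like polarizable continuum model of toluene at B3LYP-D3(BJ)/def2-SVP, in electronic energy, moves the barrier, counted from the separated molecules, by 0.5 kcal/mol, which counts as about the same. With the second model of that medium, going from the gas phase to the SMD (solvation model based on density) continuum model of toluene at B3LYP-D3(BJ)/def2-SVP, in electronic energy, moves the barrier, counted from the separated molecules, by 0.9 kcal/mol, which counts as about the same. For the other medium, going from the gas phase to a conductor-like polarizable continuum model of acetonitrile at B3LYP-D3(BJ)/def2-SVP, in electronic energy, moves the barrier, counted from the separated molecules, by 1.0 kcal/mol, which counts as about the same. Finally, going from the gas phase to the SMD (solvation model based on density) continuum model of acetonitrile at B3LYP-D3(BJ)/def2-SVP, in electronic energy, moves the barrier, counted from the separated molecules, by 0.9 kcal/mol, which counts as about the same.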